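How high is the barrier of this step, and how much does the number depend on the level of theory I pick?

Let us take it slowly and look at the drawing before any energy: `CC(C)[C:4]#[N+:1][O-:3].C[CH:5]=[O:7]>>CC(C)[C:4]1=[N:1][O:3][C@H:5](C)[O:7]1`. On the left, an isopropyl group sits on C4, and C4 is joined by a triple bond to N1. N1 carries the formal positive charge and is bonded to O3, which carries the formal negative charge. In the second molecule, a methyl group and a hydrogen sit on C5, and C5 is joined by a double bond to O7. On the right, the same five atoms are linked in a ring of five: C4, N1, O3, C5 and O7, with the isopropyl group still on C4 and the methyl group on C5. Two bonds form, C4-O7 and O3-C5. O7-C5 drops to a single bond, and C4-N1, drawn triple on the left, is drawn double on the right. The step drawn here, read from left to right, is a 1,3-dipolar cycloaddition of a nitrile oxide to a carbonyl group.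

Where do the energies come from? The saddle point and the minima on both sides were optimised at B3LYP-D3(BJ)/def2-SVP, and at the saddle point the reacting atoms form a ring of five atoms. Every other level you meet below is a single point on those geometries. Two things are open, then. How high is the barrier where the geometries were found? And what do the other levels give for the same saddle point?

From here on, unless the sentence names something else, read every energy as electronic energy at B3LYP-D3(BJ)/def2-SVP in the gas phase and every barrier as measured from the separated molecules. The calculation finds a 7.6 kcal/mol barrier above the separated molecules, in electronic energy at B3LYP-D3(BJ)/def2-SVP in the gas phase. For the step from left to right it has a reaction energy of -35.8 kcal/mol between the separate, relaxed molecules of the two sides, in electronic energy at B3LYP-D3(BJ)/def2-SVP in the gas phase.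

Now take one change at a time. What comes out when the dispersion term is left out and the basis set stays? The calculation then has a 12.6 kcal/mol barrier above the separated molecules, in electronic energy at B3LYP/def2-SVP//B3LYP-D3(BJ)/def2-SVP in the gas phase. Beside it stands a reaction energy of -31.3 kcal/mol between the separate, relaxed molecules of the two sides, in electronic energy at B3LYP/def2-SVP//B3LYP-D3(BJ)/def2-SVP in the gas phase. At B3LYP-D3(BJ)/def2-SVP, in electronic energy, the D3(BJ) dispersion term lowers the barrier, counted from the separated molecules, by 5.0 kcal/mol.

Next, put the dispersion term back and change the basis set. What comes out with B3LYP-D3(BJ)/def2-TZVP? On those geometries the calculation yields a 10.3 kcal/mol barrier above the separated molecules, in electronic energy at B3LYP-D3(BJ)/def2-TZVP//B3LYP-D3(BJ)/def2-SVP in the gas phase. Next to that barrier stands a reaction energy of -31.2 kcal/mol between the separate, relaxed molecules of the two sides, in electronic energy at B3LYP-D3(BJ)/def2-TZVP//B3LYP-D3(BJ)/def2-SVP in the gas phase. From B3LYP-D3(BJ)/def2-SVP to B3LYP-D3(BJ)/def2-TZVP//B3LYP-D3(BJ)/def2-SVP the barrier, counted from the separated molecules, rises by 2.7 kcal/mol; both barriers are in electronic energy in the gas phase.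

Two levels remain, and each brings another functional. What does M06-2X/6-31G(d) say of the same saddle point? On those geometries the calculation returns a 9.3 kcal/mol barrier above the separated molecules, in electronic energy at M06-2X/6-31G(d)//B3LYP-D3(BJ)/def2-SVP in the gas phase. For the whole step the calculation has a reaction energy of -46.7 kcal/mol between the separate, relaxed molecules of the two sides, in electronic energy at M06-2X/6-31G(d)//B3LYP-D3(BJ)/def2-SVP in the gas phase. From B3LYP-D3(BJ)/def2-SVP to M06-2X/6-31G(d)//B3LYP-D3(BJ)/def2-SVP the barrier, counted from the separated molecules, rises by 1.7 kcal/mol; both barriers are in electronic energy in the gas phase.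

And ωB97X-D/def2-TZVP, the remaining one? On the same geometries the calculation yields a 13.5 kcal/mol barrier above the separated molecules, in electronic energy at ωB97X-D/def2-TZVP//B3LYP-D3(BJ)/def2-SVP in the gas phase. The whole step comes to a reaction energy of -36.6 kcal/mol between the separate, relaxed molecules of the two sides, in electronic energy at ωB97X-D/def2-TZVP//B3LYP-D3(BJ)/def2-SVP in the gas phase. From B3LYP-D3(BJ)/def2-SVP to ωB97X-D/def2-TZVP//B3LYP-D3(BJ)/def2-SVP the barrier, counted from the separated molecules, rises by 5.9 kcal/mol; both barriers are in electronic energy in the gas phase.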